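`C[C:1]1=[C:8](C)[C:2](C)(C)[CH:6]1O`

The ring of four atoms in which the bonds change is C1, C8, C2 and C6, and it is already there in the starting material. The reaction as drawn is `C[C:1]1=[C:8](C)[C:2](C)(C)[CH:6]1O>>C/[C:1]([C:8](C)=[C:2](C)C)=[CH:6]\O`. On the left stands a four-membered carbon ring with a double bond between C1 and C8. Each of those two carbons carries one methyl group. C2 carries two methyl groups, and C6 carries a hydrogen and the hydroxyl group. C6 is joined to C2 and to C1 in the ring. On the right the ring is gone: the same carbons run as an open chain in the order C6, C1, C8, C2, with the hydroxyl group at one end and the two methyl groups of C2 at the other.

One bond breaks, C2-C6. C8-C1 drops to a single bond. C2-C8 rises to a double bond, and C6-C1 rises to a double bond. The chain thus holds two double bonds, with C8-C1 between them.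

A synthetic chemist wants three things from a drawing like this: whether the path stops anywhere, where its top lies, and how high the climb is. Does the ring open in one go, or does the path stop at an intermediate on the way? The path runs in one stage.

As a convention, the level is B3LYP-D3(BJ)/def2-SVP in the gas phase and the energies are given in electronic energy, unless something else is named; a barrier is counted from the minimum at the reactant end of the path. The bond orders are of Wiberg's kind, in the IAO basis.

The bond to watch is C2-C6, the one bond that breaks. Where along the path does it reach the middle of its change? C2-C6 reaches half of its change at 34% of the stretch of the path in which the bonds change.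

And where does the transition state lie? The transition state comes at 35% of that stretch, and judged by how far the bond changes have come, the transition state is central.

Look at C2-C6 at the top of the climb: at 35% of the stretch of the path in which the bonds change the electronic energy at B3LYP-D3(BJ)/def2-SVP in the gas phase is 29.5 kcal/mol above the minimum at the reactant end of the path, with C2-C6 at 2.20 Å (bond order 0.46). For the climb itself the calculation has a barrier in electronic energy above the minimum at the reactant end of the path at B3LYP-D3(BJ)/def2-SVP in the gas phase that comes to 29.5 kcal/mol. Beside it stands a barrier in electronic energy above the minimum at the reactant end of the path at ωB97M-V/def2-TZVP//B3LYP-D3(BJ)/def2-SVP in the gas phase that comes to 34.0 kcal/mol.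

Turn again to C2-C6: at 99% of the stretch of the path in which the bonds change the electronic energy at B3LYP-D3(BJ)/def2-SVP in the gas phase is 4.4 kcal/mol above the minimum at the reactant end of the path, with C2-C6 at 2.79 Å (bond order 0.08). The point at 99% of that stretch is not the path's end: its energy stands 7.5 kcal/mol above the minimum at the product end of the path. The calculation finds a reaction energy in electronic energy between the minima at the two ends of the path at B3LYP-D3(BJ)/def2-SVP in the gas phase that comes to -3.1 kcal/mol.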